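The starting molecule is an aminal-type chain: an isopropyl group on an amine nitrogen, a methylene carbon, then a nitrogen that carries a hydroxyl group. The step is `C[CH:2](C)[NH:9][CH2:1][NH:6]O>>C[CH:2](C)[NH:6]O.[NH:9]=[CH2:1]`. It delivers an isopropyl hydroxylamine and methanimine. As drawn, C2-N6 forms, while C2-N9 and C1-N6 break, and the reacting atoms form a ring of four atoms at the transition state. In the calculation, the product end of the path is one complex in which the product molecules lie side by side.

In the order reactant end of the path, transition state, product end, the bonds that change have these Wiberg orders (IAO basis, at B3LYP-D3(BJ)/def2-SVP): C2-N6 0.00, 0.39, 0.99; C2-N9 0.99, 0.38, 0.00; C1-N6 0.96, 0.87, 0.02; C1-N9 1.05, 1.18, 2.02.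

C2-N9 ties the isopropyl carbon to the amine nitrogen, and C1-N6 ties the methylene carbon to the hydroxyl-bearing nitrogen; at the transition state C2-N9, which breaks, has gone through 62% of its change in bond order, the most among the bonds that form or break, and C1-N6, which breaks, through 10%, the least. The synchronicity at the transition state is 0.63: it is counted only over the bonds that form or break (C2-N6, C2-N9 and C1-N6), not over those that only change their order, and 1 would mean that all of them have gone through the same share of their change in bond order.

Atom by atom, the IAO charge, at B3LYP-D3(BJ)/def2-SVP, in e at the reactant end of the path, the transition state, the product end: C2 0.02, 0.02, 0.02; N9 -0.40, -0.64, -0.41; C1 -0.03, -0.02, -0.07; N6 -0.27, -0.12, -0.24.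

N9 is the amine nitrogen between the isopropyl carbon and the methylene carbon, and it ends as the nitrogen of the imine; N6 is the nitrogen next to the hydroxyl oxygen, and it ends bonded to the isopropyl carbon. For these two nitrogen atoms, of the three places it is at the transition state that N9 is most negative: by 0.24 e against the reactant end of the path, by 0.23 e against the product end; of the three places it is at the transition state that N6 is most positive: by 0.15 e against the reactant end of the path, by 0.12 e against the product end.

The Wiberg orders of an atom's own changing bonds, summed at the reactant end of the path, then at the transition state, then at the product end: N9 (C2-N9 and C1-N9): 2.04, 1.56, 2.02, with its lowest value at the transition state; N6 (C2-N6 and C1-N6): 0.96, 1.26, 1.01, with its highest value at the transition state.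

Lowest at the transition state, by 0.10 or more against both ends, in 95, neither lowest nor highest by that much in 5, highest in 0: that is how the sum of the orders of an atom's changing bonds stands in every 100 labelled atoms, in the steps computed for this set as this one was, that have two or more such bonds and are more negative at the transition state than at either end of the path; N9 is among the 95 with the lowest sum at the transition state.

For the passage of the isopropyl group from one nitrogen to the other through the four-membered ring, the calculation gives a barrier in electronic energy above the minimum at the reactant end of the path at ωB97M-V/def2-TZVP//B3LYP-D3(BJ)/def2-SVP in the gas phase that comes to 87.2 kcal/mol.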